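Bonds to track, read off `COc1cccc([C@:9]2(C)[CH2:2][C:3](=O)[O:1]2)c1>>COc1cccc([C:9](C)=[O:1])c1.O=[C:3]=[CH2:2]`: C2-C9 and O1-C3 break, C2-C3 and C9-O1 each rise to a double bond.

As drawn, from left to right, this step is a [2+2] cycloreversion of a beta-lactone to a ketene and a carbonyl compound.

Start with the reactant, `COc1cccc([C@:9]2(C)[CH2:2][C:3](=O)[O:1]2)c1`. Its ring has four atoms: O1, C3, C2 and C9. Read around the ring, C9-O1, O1-C3, C2-C3 and C2-C9 are all single bonds as drawn. The two bonds that break stand opposite each other in the ring, and the other two stay between the same pairs of atoms. C3 is the lactone carbonyl carbon: it bears an exocyclic oxygen, unlabelled, and is bonded to the ring oxygen O1 and to the methylene carbon C2. C2 carries two hydrogens and links C3 to C9. C9 has no hydrogen: besides O1 and C2 it bears a methyl group and an aryl ring. That aryl ring has a methoxy group meta to C9. C9 carries four different groups and is a stereocentre as drawn. Every substituent of the ring apart from the carbonyl oxygen stands on C9.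

The ring comes apart into two molecules, each holding two of the ring atoms. One is `COc1cccc([C:9](C)=[O:1])c1`, an aryl methyl ketone with a new carbonyl group in C9-O1; C9 now bears O1, the methyl group and the aryl ring, and is no stereocentre. The other is `O=[C:3]=[CH2:2]`, with a new double bond in C2-C3, and C3 still bears the old carbonyl oxygen. One molecule stands on the left, two on the right, with no formal charge anywhere.

In this class one molecule passes through the saddle point; level, geometries and harmonic frequencies: B3LYP-D3(BJ)/def2-SVP, gas phase; both barriers count from the reactant at its lowest located minimum.

Vibrations keep half a quantum each even at absolute zero: the zero-point energy; its change on the way to the saddle point goes into the barrier.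

The barrier goes from 45.5 kcal/mol in electronic energy to 43.1 kcal/mol with zero-point energy: by -2.4 kcal/mol.

In the 166 reactions counted for this class the median correction is -3.0 kcal/mol, four in five from -3.5 kcal/mol to -2.6 kcal/mol.

A margin of 0.5 kcal/mol around the electronic barrier less 3.0 kcal/mol took in at least four in five of these reactions: keep it for a further reaction.

For this reaction the median correction gives 42.5 kcal/mol, the computed barrier 43.1 kcal/mol: a gap of 0.6 kcal/mol, outside the margin. This step's electronic barrier is better taken from ωB97M-V/def2-TZVP, which on the same geometries gives 52.7 kcal/mol.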